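Which bonds have to be made and broken in `C[C:2]#[N+:4][O-:6].N#CC[N:9]=[CH2:1]>>C[C:2]1=[N:4][O:6][CH2:1][N:9]1CC#N`, and how high is the barrier to doing it?

As drawn, from left to right, this step is a 1,3-dipolar cycloaddition of a nitrile oxide to an imine.

Two bonds have to be made: C2-N9 and O6-C1. Each joins one molecule to the other. No bond breaks outright as drawn. C2-N4 is a triple bond in the nitrile oxide and stands as a double bond in the product, and N9-C1 drops to a single bond.

Take the molecules one at a time. The nitrile oxide `C[C:2]#[N+:4][O-:6]` is a chain of four heavy atoms. A methyl group stands on C2, C2 is triple-bonded to N4, and N4 is bonded to O6, which has no other neighbour. N4 carries a formal positive charge and O6 a formal negative charge. The imine `[CH2:1]=[N:9]CC#N` has a methylene end: C1 carries two hydrogens and is double-bonded to N9. N9 has no hydrogen, and its other bond goes to a methylene carbon that carries a cyano group. The cyano group and the methyl group appear unchanged on both sides of the arrow.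

The new bonds pair the carbon end of the nitrile oxide, C2, with the imine nitrogen N9, and its oxygen end, O6, with the methylene carbon C1. The product `C[C:2]1=[N:4][O:6][CH2:1][N:9]1CC#N` is a neutral five-membered ring of C2, N4, O6, C1 and N9, with no formal charges. In it C2 bears the methyl group, C1 keeps its two hydrogens, and N9 bears three single bonds, one of them to the carbon that carries the cyano group.

In this class two molecules meet at the saddle point; level, geometries and harmonic frequencies: B3LYP-D3(BJ)/def2-SVP; ideal gases, 298.15 K, 1 atm each; barriers count from the separated molecules.

From electronic to Gibbs free energy a barrier adds three changes: zero-point energy, thermal enthalpy, and entropy times minus the temperature.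

This reaction's barrier: 5.8 kcal/mol in electronic energy, 18.5 kcal/mol in free energy; the correction is +12.7 kcal/mol.

The entropy term alone comes to +12.3 kcal/mol: at the saddle point two molecules move as one unit, and free motion has turned into vibration.

Over 57 counted reactions of the class: a median of +13.4 kcal/mol, +11.7 kcal/mol to +14.5 kcal/mol for four in five; here it lies inside that range.

A margin of 1.7 kcal/mol around the electronic barrier plus 13.4 kcal/mol took in at least four in five of these reactions: keep it for a further reaction.

For this reaction the sum is 19.2 kcal/mol, the computed barrier 18.5 kcal/mol: a gap of 0.7 kcal/mol, inside the margin.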